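`[H]/N=[CH:5]/[CH:4](C)[C:8](=[O:9])[NH2:7]`

The reactant `[H]/N=[CH:5]/[CH:4](C)[C:8](N)=O` carries its reacting groups around one carbon. C4 bears a methyl group and one hydrogen, and it stands between two unsaturated carbons: C5 of the imine group and C8 of the primary amide group. C5 bears H5 and the double bond to the imine nitrogen. C8 bears the carbonyl oxygen O9 and the amide nitrogen N7. Two channels from this reactant are taken up here, and each removes one of the two neighbours from C4: C8 in channel 1, C5 in channel 2.

Channel 1 is drawn as `[H]/N=[CH:5]/[CH:4](C)[C:8](N)=O>>C[CH:4]=[C:5]=N.N[CH:8]=O`. Between the two sides C8-H5 forms, C5-H5 breaks and C4-C8 breaks, and C4-C5 rises to a double bond. The products are `CC=C=N`, a ketenimine, and `NC=O`, formamide. At the transition state the reacting atoms form a ring of four atoms.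

Channel 2 is drawn as `[H]/N=[CH:5]/[CH:4](C)[C:8](=[O:9])[NH2:7]>>C[CH:4]=[C:8]=[O:9].[H]/N=[CH:5]/[NH2:7]`. Here N7-C5 forms, C4-C5 breaks and C8-N7 breaks, and C4-C8 rises to a double bond. The products are `CC=C=O`, methylketene, and `[H]/N=C/N`, formamidine. At the transition state four of the five named atoms form a ring, and a bond that changes only in its computed order, C8-O9, lies outside it.

From these structures alone the forecaster reasoned that channel 1 would demand a strongly distorted hydrogen bridge between C5 and C8. It thought that C8 would be a poor target for a hydride-like transfer, since the nitrogen lone pair should damp its electrophilicity. The forecaster judged that the imine nitrogen would give C5 little help in releasing H5. For channel 2 the forecaster reasoned that the amide nitrogen would act as a nucleophile and the imine carbon as an electrophile. It argued that this donor-acceptor matching would assist the four-centred exchange, and that the hydrogen shift of channel 1 would lack it. The forecaster expected that channel 2 would have the lower barrier, and it judged how large the gap would be.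

Energies are given in electronic energy at B3LYP-D3/TZVP in the gas phase, unless something else is named, and a barrier is counted from the reactant as the data set optimised it on its own. The energies are the RGD1 data set's own, at B3LYP-D3/TZVP; the set assigned each saddle point to its reaction with a trained classifier and reports no path followed from any of them at a DFT level; bond orders and charges are ours, at B3LYP-D3(BJ)/def2-SVP on the data set's geometries. On the two barriers: the blind forecast that channel 2 would have the lower barrier holds: the barrier in electronic energy at B3LYP-D3/TZVP in the gas phase (above the reactant as the data set optimised it on its own) on channel 1, 93.1 kcal/mol, is higher than that on channel 2, 77.0 kcal/mol. The blind forecast of 8.0 kcal/mol for the gap by which channel 2 would lie below the other, both barriers taken in electronic energy at B3LYP-D3/TZVP in the gas phase (above the reactant as the data set optimised it on its own), came out 8.1 kcal/mol too small.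

Bond orders are Wiberg bond orders in the IAO basis, at B3LYP-D3(BJ)/def2-SVP on the data set's geometries. In channel 1, H5 stands in two of the changing bonds: C8-H5 has made 71% of its change in bond order at the transition state of channel 1, and C5-H5 has made 79% of its change in bond order. The third changing bond of this channel joins two carbons: C4-C8 has made 18% of its change in bond order. Within this one saddle point, at the transition state of channel 1, C4-C8 is less advanced than C8-H5, and C5-H5 is further along than C4-C8 at the transition state of channel 1.

Channel 2 has no hydrogen among its three forming and breaking bonds. Its one new contact joins N7 to C5: N7-C5 has made 61% of its change in bond order at the transition state of channel 2. The two bonds that it gives up are C4-C5 and C8-N7: C4-C5 has made 41% of its change in bond order, and C8-N7 has made 37% of its change in bond order. C4-C5 and C8-N7 are about equally far along at the transition state of channel 2. N7-C5 is further along than C4-C5 at the transition state of channel 2, and N7-C5 is further along than C8-N7 at the transition state of channel 2.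

Placed side by side, the two channels give one figure for the distance between their saddle points: the barrier in electronic energy at B3LYP-D3/TZVP in the gas phase (above the reactant as the data set optimised it on its own) of channel 2 lies 16.1 kcal/mol below that of channel 1. No winner is named among these channels: the data set holds further channels from this reactant that are not told here.

What sets the two saddle points apart can be asked one question at a time. How far have the changing bonds come in each? The mean share of their change in bond order that the three forming and breaking bonds have made at the transition state of channel 2, 46%, is smaller than that at the transition state of channel 1, 56%. How evenly are they spread? The synchronicity at the transition state of channel 2, 0.84, is larger than that at the transition state of channel 1, 0.66. And where does each saddle point stand between the two sides? The transition state is central in both channels. For the products of the two channels, the reaction energy in electronic energy at B3LYP-D3/TZVP in the gas phase (between the molecules of the two sides, each as the data set optimised it on its own) on channel 2, 34.7 kcal/mol, is higher than that on channel 1, 30.5 kcal/mol.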